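At the saddle point of this step, how far has each new carbon-carbon bond come, and how far has each ring bond that must break? The reaction as drawn is `O=C(C(F)(F)F)[c:4]1nc[cH:3][n:7][n:6]1.CC(C)C[C:2]#[CH:5]>>CC(C)C[c:2]1[c:4](C(=O)C(F)(F)F)nc[cH:3][cH:5]1.[N:7]#[N:6]`. The step drawn here, read from left to right, is a Diels-Alder reaction of a triazine or pyridazine with an alkyne in which dinitrogen leaves in the same kinetic step. From the saddle point the path followed at this level leads down to the aromatic ring and dinitrogen and passes the bicyclic adduct's geometry without stopping at a minimum. Here partner A is `O=C([c:4]1nc[cH:3][n:7][n:6]1)C(F)(F)F`, which bears C3, C4, N6 and N7, and partner B is `[CH:5]#[C:2]CC(C)C`, which bears C2 and C5. Partner A is a six-membered ring with three nitrogen atoms. N6 and N7 are bonded to each other, C4 is bonded to N6, and C3 is bonded to N7. C4 carries the trifluoroacetyl group and C3 a hydrogen. In partner B, C2 carries the isobutyl group and C5 a hydrogen. Two bonds form, C4-C2 and C3-C5, and two break, C4-N6 and N7-C3. N6 and N7 leave as dinitrogen. The product ring has six members, one of them nitrogen.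

C4-C2 joins two carbons that both bear a substituent, whereas C3-C5 joins two that both bear a hydrogen. Do these two new bonds come on evenly? Do the two breaking bonds keep pace with each other? How long are all four at the saddle point? The optimised structure has 2.45 Å for C4-C2 and 2.01 Å for C3-C5 and 1.38 Å for C4-N6 and 1.39 Å for N7-C3 at the transition state. To compare their progress, the bond orders are of Wiberg's kind, in the IAO basis and the charges are IAO charges, at B3LYP-D3(BJ)/def2-SVP. The bond order of C4-C2 at the transition state, 0.23, is smaller than that of C3-C5, 0.43, and the bond order of C4-N6 at the transition state, 1.23, and that of N7-C3, 1.21, are about the same. In terms of progress, C4-C2 has covered 17% of the way to its product bond order at the transition state, while C3-C5 has covered 30% of the way to its product bond order. For the ring bonds, C4-N6 has covered 14% of the way to its product bond order, and N7-C3 has covered 18% of the way to its product bond order. Over all four, the four forming and breaking bonds have made 20% of their change in bond order on average, and the saddle point is early. As for the sequence, along the path C3-C5 changes before C4-N6, and along the path C4-C2 changes before N7-C3. The two breaking bonds behave alike in this respect: along the path C4-N6 and N7-C3 change together. For the route as a whole, the path runs in two stages through a single transition state, with no minimum between them.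

Which partner gives electrons? Among the frontier orbitals, the gap from the HOMO of partner B to the LUMO of partner A at B3LYP-D3(BJ)/def2-SVP, 4.0 eV, is smaller than the gap from the HOMO of partner A to the LUMO of partner B at B3LYP-D3(BJ)/def2-SVP, 8.2 eV. In the saddle-point structure, partner B has given up 0.15 e of charge at the transition state, and partner A has taken up 0.15 e of charge at the transition state.

What does it cost to bend each partner into shape, and how high is the climb? For the energies, here the level is ωB97M-V/def2-TZVP//B3LYP-D3(BJ)/def2-SVP in the gas phase, energies are told in electronic energy and a barrier is measured from the complex of the two partners, save where something else is named. On the cost of bending, the electronic distortion energy of partner A at B3LYP-D3(BJ)/def2-SVP in the gas phase, 21.2 kcal/mol, is larger than that of partner B, 12.6 kcal/mol. The same structure has an electronic interaction energy of -19.8 kcal/mol between the two distorted partners at the transition state at B3LYP-D3(BJ)/def2-SVP in the gas phase. The climb comes out as a barrier of 25.1 kcal/mol at ωB97M-V/def2-TZVP//B3LYP-D3(BJ)/def2-SVP in the gas phase, in electronic energy, above the complex of the two partners. Where does the step end? The step closes with a -100.9 kcal/mol reaction energy at ωB97M-V/def2-TZVP//B3LYP-D3(BJ)/def2-SVP in the gas phase, in electronic energy, between the minima at the two ends of the path.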